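What could the forecaster see, and what was hidden from it? It saw the two drawn structures, the list of bonds that change, and the question asked; it saw no number. The reactant is `C[O:2][C@H:8]1N[CH2:9][C@:4]1(C)O`, a ring of four atoms made of C8, the nitrogen, C9 and C4. C8 carries the methoxy group through O2. C4 carries a methyl group and a hydroxyl group. The product is `C[O:2][C@@:4](C)(O)[C@@H:8]1[CH2:9]N1`, where C8, C9 and the nitrogen make a ring of three atoms and C4 stands outside it with the methoxy, methyl and hydroxyl groups. Two bonds form, C8-C9 and C4-O2. Two bonds break, C4-C9 and C8-O2. The bond between C4 and C8 is drawn on both sides of the arrow.

From this the forecaster pictured a double shift in one event, with O2 and C9 trading places across the bond that stays. It reasoned that four bonds reorganising at once, with no charge separation to help, should be costly. The forecaster thought that lone pairs of the hydroxyl and methoxy oxygens could support the centres that become poor in electrons. It judged that trading one small ring for another should leave the energy balance close to neutral. The barrier was therefore expected to be high but short of extreme. With making and breaking imagined as synchronous, the transition state should sit near the middle of the path. The new carbon-carbon bond and the departing carbon-oxygen bond were expected to be stretched to about the same extent.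

What has to be known before anything else? The geometry of the saddle point, where the reacting atoms form a ring of four atoms. Take the bond that closes the small ring. In the optimised structure one finds C8-C9 measuring 1.84 Å at the transition state, against C8-C9 measuring 1.49 Å at the product end of the path. On that distance, the blind forecast of 2.05 Å for C8-C9 at the transition state came out 0.21 Å too long. Next the bond that lets the methoxy oxygen go. It starts with C8-O2 measuring 1.41 Å at the reactant end of the path and the saddle point has C8-O2 measuring 1.95 Å at the transition state. The forecast of 1.95 Å for C8-O2 came out exactly right, which counts as a hit. The other two bonds need a length as well: the saddle point shows C4-O2 measuring 2.32 Å and C4-C9 measuring 2.39 Å.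

Is this really a saddle point of the exchange, and which bonds move in it? The structure has a single imaginary frequency of 745i cm-1. Within that mode, of the stretching of the four forming and breaking bonds in the imaginary mode, C8-O2 makes up 50%, and of the stretching of the four forming and breaking bonds in the imaginary mode, C8-C9 makes up 40%.

Lengths of different kinds of bond are hard to set against one another. How far has each bond come? A convention is needed here: by bond order is meant the Wiberg bond order in the IAO basis, by charge the IAO charge, at B3LYP-D3(BJ)/def2-SVP. For the two bonds that break, C4-C9 has made 77% of its change in bond order at the transition state, and C8-O2 has made 70% of its change in bond order. For the two that form, C8-C9 has made 44% of its change in bond order, while C4-O2 has made 11% of its change in bond order. Breaking thus runs ahead of making, so the forecaster's guess that they would be synchronous does not hold. As for the sequence at O2, along the path C4-O2 lags behind C8-O2. The calculation also assigns a synchronicity of 0.70 at the transition state, and the path runs in one stage. What does the oxygen carry while it is between its two carbons? The charges show -0.40 e on O2 at the reactant end of the path and -0.62 e on O2 at the transition state. Where, then, does the saddle point lie on the way from reactant to product? Over all four, the four forming and breaking bonds have made 50% of their change in bond order on average. On its place along the path, the blind forecast that the transition state would be central holds: the transition state is central.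

Only the energies remain, and they need their convention: barriers are counted from the minimum at the reactant end of the path; unless something else is named they are given in electronic energy, in the gas phase, at ωB97M-V/def2-TZVP//B3LYP-D3(BJ)/def2-SVP. What separates the two minima? The computed balance is a reaction energy in electronic energy between the minima at the two ends of the path at ωB97M-V/def2-TZVP//B3LYP-D3(BJ)/def2-SVP in the gas phase that comes to 3.8 kcal/mol. How high is the climb, and does the answer depend on the functional? One functional yields an 83.8 kcal/mol barrier in electronic energy above the minimum at the reactant end of the path at B3LYP-D3(BJ)/def2-SVP in the gas phase. A second brings an 89.8 kcal/mol barrier in electronic energy above the minimum at the reactant end of the path at M06-2X/def2-TZVP//B3LYP-D3(BJ)/def2-SVP in the gas phase. The third leaves a 90.2 kcal/mol barrier in electronic energy above the minimum at the reactant end of the path at ωB97M-V/def2-TZVP//B3LYP-D3(BJ)/def2-SVP in the gas phase. Against this figure, the blind forecast of 52.0 kcal/mol for the barrier in electronic energy above the minimum at the reactant end of the path at ωB97M-V/def2-TZVP//B3LYP-D3(BJ)/def2-SVP in the gas phase came out 38.2 kcal/mol too low.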